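`C=[C:9]([CH:3]=O)[CH:8]=O`

Two aldehyde groups and a methylene end sit on the central carbon C9 of the starting molecule in `C=[C:9]([CH:3]=O)[CH:8]=O>>C=[C:9]=[C:3]=O.O=[CH2:8]`. The steps classed with this one are steps that start from one molecule, taken from two public data sets and computed anew; they share one pattern of bonds with it: a carbon-hydrogen bond forms, a carbon-carbon bond breaks, a carbon-hydrogen bond breaks and a carbon-carbon single bond becomes a double bond. In the steps of one class the same bonds change and the same ones share an atom; the members have at most 10 non-hydrogen atoms. The starting molecule has a backbone of three carbons: C3 and C8 are the two aldehyde carbons, each with a double-bonded oxygen and one hydrogen, and both are joined to C9. The hydrogen on C3 is H3. C9 bears no hydrogen of its own, and its third neighbour, the methylene carbon, is held by a double bond. H3 is the atom that moves: the C3-H3 bond breaks and the C8-H3 bond forms, so the hydrogen passes from one aldehyde carbon to the other. In the same step C9-C8 breaks and C9-C3 rises to a double bond. At the saddle point the reacting atoms C3, H3, C8 and C9 form a ring of four atoms. Two molecules come out of the step. C8 departs with its oxygen and two hydrogens as formaldehyde, `C=O`. The other product, the ketene `C=[C:9]=[C:3]=O`, has C3 double-bonded to its oxygen and to C9, and C9 double-bonded to the methylene carbon as well. Both barriers are electronic energies in the gas phase, counted from the minimum at the reactant end of the path, on geometries from B3LYP-D3(BJ)/def2-SVP. 72.3 kcal/mol at B3LYP-D3(BJ)/def2-SVP, 76.1 kcal/mol at ωB97M-V/def2-TZVP: this step's barrier moves by +3.8 kcal/mol between the two. In its class, 309 steps computed alike, the same change comes to +2.7 kcal/mol in the median and to between +0.1 kcal/mol and +5.4 kcal/mol in eight of ten: this step lies inside that span. To estimate the barrier at ωB97M-V/def2-TZVP of a next step computed alike, take its barrier at B3LYP-D3(BJ)/def2-SVP, add the median of the class and keep 2.7 kcal/mol as allowance; eight of ten or more of the counted steps lay inside. Two distances for this step: 3.8 kcal/mol between its barriers at B3LYP-D3(BJ)/def2-SVP and at ωB97M-V/def2-TZVP as they stand, 1.1 kcal/mol once the median is added (75.0 kcal/mol): the latter is within the allowance. This step belongs to the 309 steps counted.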